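`C1C(c2c[c:5]([C@@H:9]3[C@@H:6]([C@H:10]([C@H:3]([OH:7])[CH2:4][O:2]3)[OH:1])[OH:8])c(OC)cc2)(C(=O)O)CCCC1`

Around the ring we have an aryl group on C9 and hydroxyl groups on C6, C10 and C3. The aryl group carries a methoxy group beside C5 and, further round, a cyclohexane bearing a carboxylic acid. Here is the whole molecule on the board: `C1C(c2c[c:5]([C@@H:9]3[C@@H:6]([C@H:10]([C@H:3]([OH:7])[CH2:4][O:2]3)[OH:1])[OH:8])c(OC)cc2)(C(=O)O)CCCC1`. The atoms that move are C9-C6-C10-C3-C4-O2, the ring that holds O2. Each ring carbon carries a group except C4, which holds only hydrogens. The step is a tetrahydropyran ring passing out of its chair. In the chair, C5 on C9 is equatorial, O8 on C6 is axial, O1 on C10 is axial and O7 on C3 is axial. We take all our numbers from a single source. Both energies and geometries were obtained with the neural network potential OrbMol v2.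

The forecaster, working blind from the drawing, saw a crowded chair: the aryl group on C9 sat comfortably equatorial, but the hydroxyls were all axial, with O8 and O7 syn-axial across C10 and able to form a good hydrogen bond that stabilised the start, while O1 gained little. The forecaster reasoned that leaving the chair eased the syn-axial contact and let the vicinal hydroxyls rotate toward gauche arrangements. In the twist-boat, the forecaster thought, O1 could approach O8 or O7 and form new contacts, offsetting much of the ring's intrinsic strain. Against that, the forecaster weighed the hydrogen bond between O8 and O7, which stretched or broke on the way up, and the aryl group on C9, which had to stay pseudo-equatorial and restricted the twist form without penalising it severely. The cyclohexane carrying the acid was judged too remote to play a role, apart from a small effect from the methoxy group beside C5. The forecaster therefore put the barrier somewhat below that of the parent ring, with the twist-boat only modestly above the start, as the crowded chair was already raised.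

Now we follow the ring out of the chair. The two minima are a chair and a twist-boat, and the ring's puckering amplitude moves from 0.56 Å through 0.54 Å in the transition structure to 0.72 Å. The potential imitates ωB97M-V with def2-TZVPD. We turn to the energies. Gas-phase electronic energy is meant, measured from the starting form. The path makes a climb of 10.8 kcal/mol to the saddle point. The path began from a single initial conformer. The guess for the barrier, 8.0 kcal/mol, was 2.8 kcal/mol too low. The step ends 7.5 kcal/mol above its start, which leaves a return barrier of 3.3 kcal/mol. The guess for the end minus the start, 3.0 kcal/mol, was 4.5 kcal/mol too low. We keep a caution on the board: a chair with an axial group need not be the lower of the ring's two chairs. This is the first leg of a ring inversion; the way on to the other chair was not computed.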